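In the reaction `Clc1cccc(-[n:5]2[n:9][n:7][c:2](-c3ccccc3)[n:6]2)c1>>Clc1cccc([N-:5][N+:6]#[C:2]c2ccccc2)c1.[N:9]#[N:7]`, two aryl groups stand on the reacting atoms: a phenyl group on C2 and a chlorophenyl group on N5, with the chlorine meta to the ring carbon attached to N5. The other reacting atoms, N6, N7 and N9, carry no substituent. The step drawn here, read from left to right, is a loss of dinitrogen from a 2,5-disubstituted tetrazole to a nitrile imine. The left-hand molecule is built on a five-membered ring of four nitrogen atoms and one carbon atom, and it shows no formal charges. Going round this ring from the nitrogen that bears the chlorophenyl group, the atoms run N5, N9, N7, C2, N6 and back to N5. C2 therefore has N7 and N6 as ring neighbours and its third link goes to the phenyl group. N5 has N9 and N6 as ring neighbours and its third link goes to the chlorophenyl group. N6 stands between the two substituted ring atoms, and N9 and N7 form the unsubstituted pair on the opposite side of the ring. Two bonds break, C2-N7 and N5-N9. These are the two bonds that tie the pair N9 and N7 to the remainder of the ring: N7 gives up its link to the carbon, and N9 gives up its link to the aryl-bearing nitrogen. The pair leaves as dinitrogen, in which N9-N7 is drawn as a triple bond. What remains of the ring is the open chain of N5, N6 and C2. In this chain C2-N6 is drawn as a triple bond, and N6 is joined to N5 by a single bond. N5 carries a formal negative charge, and N6 carries a formal positive charge. Both aryl groups stay on their atoms, so the chlorophenyl group stands at the nitrogen end of the chain and the phenyl group at the carbon end. The step thus turns one molecule into two: the nitrile imine and dinitrogen. How far a bond has come means the share that it has made of its change in Wiberg bond order between the path's two ends; energies are electronic, at B3LYP-D3(BJ)/def2-SVP, in the gas phase, counted from the minimum at the reactant end of the path. The step has a barrier of 37.7 kcal/mol and a reaction energy of +17.0 kcal/mol. The saddle point has C2-N7 at 1.79 Å (bond order 0.52) and N5-N9 at 2.22 Å (bond order 0.28). At the saddle point the two breaking bonds have come 69% of their way on the mean; its class, 74 steps computed alike, has a median of 68%, with eight of ten from 67% to 71%: this step lies inside that span. Of these steps the half with a reaction energy of +20.4 kcal/mol or under has its saddle points at a median of 68%, the other half at 69%: within a point of each other: in this class the two halves do not part; this step is of the less uphill half. Three classes, computed alike and ordered by their median reaction energies, each with that median and, behind it, the median of how far the bonds have come at its saddle points: 145 steps of the kind a 1,3-dipolar cycloaddition of an azide to an alkyne: -66.6 kcal/mol, 22%; 97 steps of the kind a transfer of two hydrogens from an amine borane to a carbonyl group: -15.3 kcal/mol, 38%; this step's own class, 74 steps: +20.4 kcal/mol, 68%. In this step's class the bonds have come within 3 points of the class's median in eight of ten or more of the steps: so much to allow for on a next step of the class.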